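Let's start with what you can read straight off the drawing: `C/[N+:9]([O-:2])=[CH:8]/c1ccccc1Cl.FC(F)(F)OC[C:1]#[CH:5]>>C[N:9]1[O:2][CH:5]=[C:1](COC(F)(F)F)[C@H:8]1c1ccccc1Cl`. On the left, C8 carries the ortho-chlorophenyl ring and one hydrogen. Its neighbour N9 carries a methyl group and O2, which bears the negative charge. In the other molecule, C1 bears the methylene that leads to the trifluoromethoxy group, and C5 bears a hydrogen.

What has to change? C8-C1 and O2-C5 form, and a ring of five atoms closes. C8-N9 drops to a single bond. C1-C5, a triple bond on the left, is drawn as a double bond on the right.

As drawn, from left to right, this step is a 1,3-dipolar cycloaddition of a nitrone to an alkyne.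

What barrier would you expect from the structures alone? The forecaster reasoned that the barrier would reflect the cost of bending the linear alkyne and distorting the planar nitrone. It thought the aryl group would lose part of its conjugation and raise the barrier somewhat. The forecaster judged that bringing the substituted alkyne carbon next to the aryl-bearing carbon would add slightly more.

And the overall energy change? The forecaster expected a strongly downhill step. It reasoned that two pi bonds would be traded for two sigma bonds, and that an alkyne addition should release more energy than an alkene addition.

Now, how high is the saddle point? Here the level is ωB97M-V/def2-TZVP//B3LYP-D3(BJ)/def2-SVP in the gas phase, energies are told in electronic energy and a barrier is measured from the separated molecules, save where something else is named. The calculation finds a 12.2 kcal/mol barrier at ωB97M-V/def2-TZVP//B3LYP-D3(BJ)/def2-SVP in the gas phase, in electronic energy, above the separated molecules. For this climb, the blind forecast of 17.0 kcal/mol for the barrier in electronic energy above the separated molecules at ωB97M-V/def2-TZVP//B3LYP-D3(BJ)/def2-SVP in the gas phase proved 4.8 kcal/mol too high.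

So what happens when you leave the bare electronic energy behind? Zero-point energy brings you to a 13.2 kcal/mol barrier at ωB97M-V/def2-TZVP//B3LYP-D3(BJ)/def2-SVP in the gas phase, in electronic energy with zero-point energy, above the separated molecules. Enthalpy gives a 12.8 kcal/mol barrier at ωB97M-V/def2-TZVP//B3LYP-D3(BJ)/def2-SVP in the gas phase, in enthalpy, above the separated molecules.

And free energy? Here you meet a 27.2 kcal/mol barrier at ωB97M-V/def2-TZVP//B3LYP-D3(BJ)/def2-SVP in the gas phase, in free energy (harmonic, 1 atm), above the separated molecules. Treating the low modes after Grimme yields a 28.1 kcal/mol barrier at ωB97M-V/def2-TZVP//B3LYP-D3(BJ)/def2-SVP in the gas phase, in free energy (low modes after Grimme, 1 atm), above the separated molecules.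

One more choice remains, the standard state. For dissolved molecules, a free energy refers to a standard state of unit molar concentration, where the gas convention refers to a fixed pressure. With the harmonic treatment, that choice yields a 25.3 kcal/mol barrier at ωB97M-V/def2-TZVP//B3LYP-D3(BJ)/def2-SVP in the gas phase, in free energy (harmonic, 1 M), above the separated molecules. With the Grimme treatment, you reach a 26.2 kcal/mol barrier at ωB97M-V/def2-TZVP//B3LYP-D3(BJ)/def2-SVP in the gas phase, in free energy (low modes after Grimme, 1 M), above the separated molecules.

Where does the step lead? The path shows a reaction energy of -37.3 kcal/mol at B3LYP-D3(BJ)/def2-SVP in the gas phase, in electronic energy, between the minima at the two ends of the path. It also shows a reaction energy of -41.5 kcal/mol at ωB97M-V/def2-TZVP//B3LYP-D3(BJ)/def2-SVP in the gas phase, in electronic energy, between the minima at the two ends of the path. The separated species give a reaction energy of -50.7 kcal/mol at ωB97M-V/def2-TZVP//B3LYP-D3(BJ)/def2-SVP in the gas phase, in electronic energy, between the separate, relaxed molecules of the two sides. The blind forecast of -39.0 kcal/mol for the reaction energy in electronic energy between the separate, relaxed molecules of the two sides at ωB97M-V/def2-TZVP//B3LYP-D3(BJ)/def2-SVP in the gas phase proved 11.7 kcal/mol too high.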